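Question: what happens, and at what cost, when `CCCOC(N)=O` gives `CCCON=C=O` and `[H][H]` in one step, and how did a forecast made from the structures alone compare with the calculation?

The forecaster could see the drawn structures, the list of bonds that change, and the kind of energy that was asked for; it could see no length, no bond order and no energy. The labelled reaction is `CCC[O:1][C:5](=O)[NH2:7]>>CCC[O:1][N:7]=[C:5]=O.[H][H]`. Both hydrogens, H7a and H7b, sit on N7. N7-H7a breaks, N7-H7b breaks, and H7a-H7b forms. O1, which carries the propyl chain, gives up its place on the carbonyl carbon: O1-C5 breaks and O1-N7 forms.

The forecaster reasoned that nothing in the starting structure would prepare the molecule for five such changes at once. It thought that two hydrogens on the same nitrogen could meet only through a pinched arrangement around that atom. It reasoned that the bond from oxygen to the carbonyl carbon would be costly to sever, and that the new bond between oxygen and nitrogen would repay little. The forecaster judged that loss of a hydrogen molecule from a single centre would already be very costly, and that the migration of oxygen should add to the cost. The expected barrier was therefore extremely high. The forecaster assumed a strongly unfavourable energy balance, and it inferred that the saddle point should look like the products. The hydrogen-hydrogen distance was expected to be slightly stretched against the free molecule, and the bonds from nitrogen to hydrogen were expected to be substantially elongated.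

Now the calculation, beginning with geometry. The amide hydrogens start with N7-H7a measuring 1.01 Å at the reactant end of the path and N7-H7b measuring 1.01 Å. The calculation gives, at the saddle point, lengths of 0.79 Å for H7a-H7b and 1.91 Å for O1-N7 and 1.91 Å for N7-H7a and 1.45 Å for O1-C5 and 1.60 Å for N7-H7b at the transition state. For reference, the released molecule ends with H7a-H7b measuring 0.76 Å at the product end of the path.

How far has each bond gone? Here by bond order is meant the Wiberg bond order in the IAO basis, by charge the IAO charge, at B3LYP-D3(BJ)/def2-SVP. For the hydrogen part, H7a-H7b has made 77% of its change in bond order at the transition state, and N7-H7b has made 78% of its change in bond order. For the migration of oxygen, O1-N7 has made 42% of its change in bond order, and O1-C5 has made 28% of its change in bond order. Between the two parts, at the transition state, H7a-H7b is further along than O1-N7, and along the path O1-C5 lags behind N7-H7b. According to the calculation, the path has a single stage.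

The cost is the remaining question. Throughout, energies are given in electronic energy at ωB97M-V/def2-TZVP//B3LYP-D3(BJ)/def2-SVP in the gas phase, unless something else is named, and a barrier is counted from the minimum at the reactant end of the path. The calculation gives a 126.7 kcal/mol barrier in electronic energy above the minimum at the reactant end of the path at ωB97M-V/def2-TZVP//B3LYP-D3(BJ)/def2-SVP in the gas phase. With other functionals, the same saddle point gives a barrier in electronic energy above the minimum at the reactant end of the path in the gas phase of 124.6 kcal/mol at B3LYP-D3(BJ)/def2-SVP, 130.3 kcal/mol at M06-2X/def2-TZVP and 126.7 kcal/mol at ωB97M-V/def2-TZVP.

The verdicts go guess by guess. On the height: the blind forecast of 115.0 kcal/mol for the barrier in electronic energy above the minimum at the reactant end of the path at ωB97M-V/def2-TZVP//B3LYP-D3(BJ)/def2-SVP in the gas phase came out 11.7 kcal/mol too low. On the new bond between the hydrogens: the blind forecast of 0.95 Å for H7a-H7b at the transition state came out 0.16 Å too long. On the bond from nitrogen to H7b: the forecast of 1.45 Å for N7-H7b came out 0.15 Å too short, which counts as a hit. On the place of the saddle point along the path: the blind forecast that the transition state would be late holds: this is a late transition state.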